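`CC(C)[C:2]#[CH:8].Cl[B:7](Cl)[Cl:5]`

Let us start at the board with what is drawn. The alkyne has an isopropyl group on C2, and C8 at the other end of the triple bond carries one hydrogen. Its partner is a boron atom, B7, bearing three chlorines, one of which is labelled Cl5. The reaction as drawn is `CC(C)[C:2]#[CH:8].Cl[B:7](Cl)[Cl:5]>>CC(C)/[C:2](=[CH:8]/[B:7](Cl)Cl)[Cl:5]`. We can read the changes straight off the two sides: C8-B7 forms, C2-Cl5 forms and B7-Cl5 breaks.

As drawn, from left to right, this step is a haloboration of an alkyne, boron and the halogen adding to one side over four centres.

What height should we give this step from the structures alone? The forecaster reasoned that boron would act as a strong Lewis acid toward a reasonably good pi donor. It expected the first contact to be attractive. It also expected the stretching of the strong B7-Cl5 bond to be the costly part. It reasoned that forming the C8-B7 bond would compensate for that cost.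

The forecaster then turned to the energy of the whole step. It reasoned that two strong new sigma bonds would outweigh the lost boron-chlorine bond and the lost alkyne pi bond. It thought that the empty boron orbital in the product would still gain some stabilization from the new double bond. It expected the step to release energy.

Now we need a convention for the numbers: barriers are counted from the separated molecules; unless something else is named they are given in electronic energy, in the gas phase, at ωB97M-V/def2-TZVP//B3LYP-D3(BJ)/def2-SVP.

We can place the saddle point, and the calculation finds a barrier of 10.9 kcal/mol in electronic energy above the separated molecules at ωB97M-V/def2-TZVP//B3LYP-D3(BJ)/def2-SVP in the gas phase. The blind forecast of 11.0 kcal/mol for the barrier in electronic energy above the separated molecules at ωB97M-V/def2-TZVP//B3LYP-D3(BJ)/def2-SVP in the gas phase lies 0.1 kcal/mol over the calculated value and counts as a hit.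

Let us walk along the kinds of energy from there. Zero-point energy comes first, and with it we read a barrier of 11.4 kcal/mol in electronic energy with zero-point energy above the separated molecules at ωB97M-V/def2-TZVP//B3LYP-D3(BJ)/def2-SVP in the gas phase.

The enthalpy of activation is the heat that must go in at constant pressure to take the separated molecules to the saddle point. Here the calculation has a barrier of 11.1 kcal/mol in enthalpy above the separated molecules at ωB97M-V/def2-TZVP//B3LYP-D3(BJ)/def2-SVP in the gas phase.

Free energy is the next kind on the board, and we write down a barrier of 23.0 kcal/mol in free energy (harmonic, 1 atm) above the separated molecules at ωB97M-V/def2-TZVP//B3LYP-D3(BJ)/def2-SVP in the gas phase. We change the treatment of the low modes and read a barrier of 23.7 kcal/mol in free energy (low modes after Grimme, 1 atm) above the separated molecules at ωB97M-V/def2-TZVP//B3LYP-D3(BJ)/def2-SVP in the gas phase. Keeping that treatment, we change the standard state and reach a barrier of 21.8 kcal/mol in free energy (low modes after Grimme, 1 M) above the separated molecules at ωB97M-V/def2-TZVP//B3LYP-D3(BJ)/def2-SVP in the gas phase. Back with the harmonic treatment, that standard state gives a barrier of 21.1 kcal/mol in free energy (harmonic, 1 M) above the separated molecules at ωB97M-V/def2-TZVP//B3LYP-D3(BJ)/def2-SVP in the gas phase. Going from electronic energy to free energy (harmonic, 1 M) at B3LYP-D3(BJ)/def2-SVP in the gas phase raises the barrier, counted from the separated molecules, by 10.2 kcal/mol.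

Where does the step lead? The step has a reaction energy in electronic energy between the separate, relaxed molecules of the two sides at ωB97M-V/def2-TZVP//B3LYP-D3(BJ)/def2-SVP in the gas phase that comes to -20.1 kcal/mol. The blind forecast of -22.0 kcal/mol for the reaction energy in electronic energy between the separate, relaxed molecules of the two sides at ωB97M-V/def2-TZVP//B3LYP-D3(BJ)/def2-SVP in the gas phase lies 1.9 kcal/mol under the calculated value and counts as a hit. The path shows a reaction energy in electronic energy between the minima at the two ends of the path at ωB97M-V/def2-TZVP//B3LYP-D3(BJ)/def2-SVP in the gas phase that comes to -15.3 kcal/mol. The path also shows a reaction energy in electronic energy between the minima at the two ends of the path at B3LYP-D3(BJ)/def2-SVP in the gas phase that comes to -17.0 kcal/mol.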